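Both paths start from the same two molecules. One is `C/[N+:4]([O-:8])=[CH:1]/c1ccc(Cl)cc1`: N4 carries a formal positive charge, O8 a formal negative charge, and C1, which bears the chlorophenyl ring, is joined to N4 by a double bond. The other is `C1CC1[C:5]#[CH:3]`, with a triple bond between C3, the end carbon that keeps its hydrogen, and C5, the carbon that bears the cyclopropyl group. Whichever way the two meet, C1 and O8 each take one new bond to the carbons of the triple bond, a ring of five atoms closes, C1-N4 drops to a single bond and C3-C5 drops to a double bond.

What has to be known is which carbon goes where. One reaction is `C/[N+:4]([O-:8])=[CH:1]/c1ccc(Cl)cc1.C1CC1[C:5]#[CH:3]>>C[N:4]1[O:8][C:5](C2CC2)=[CH:3][C@H:1]1c1ccc(Cl)cc1`: here C1-C3 and O8-C5 form, which places the substituted carbon at oxygen. The other is `C/[N+:4]([O-:8])=[CH:1]/c1ccc(Cl)cc1.C1CC1[C:5]#[CH:3]>>C[N:4]1[O:8][CH:3]=[C:5](C2CC2)[C@H:1]1c1ccc(Cl)cc1`: here C1-C5 and O8-C3 form, which places the substituted carbon at carbon. Two matters stay open. How high is the barrier on each path? And what separates the two transition states? The drawings answer neither.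

Begin with geometry. What does the saddle point of the substituted carbon at oxygen path look like? The optimised structure has C1-C3 at 2.17 Å and O8-C5 at 2.12 Å at the transition state of the substituted carbon at oxygen path. How much bond does such a distance stand for? Bond orders are Wiberg bond orders in the IAO basis, at B3LYP-D3(BJ)/def2-SVP. On that measure, on average the two forming bonds stand at 32% of their change in bond order at the transition state of the substituted carbon at oxygen path.

The same two questions go to the substituted carbon at carbon path, where the partners of C1 and O8 are swapped. Its saddle point has C1-C5 at 2.22 Å and O8-C3 at 2.02 Å at the transition state of the substituted carbon at carbon path. There, on average the two forming bonds stand at 34% of their change in bond order.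

What energy does it take to reach each saddle point? Unless something else is named, barriers are counted from the separated molecules and given in electronic energy, in the gas phase, at ωB97M-V/def2-TZVP//B3LYP-D3(BJ)/def2-SVP. In the calculation, from the substituted carbon at carbon path to the substituted carbon at oxygen path the barrier in electronic energy above the separated molecules at ωB97M-V/def2-TZVP//B3LYP-D3(BJ)/def2-SVP in the gas phase goes down by 1.4 kcal/mol, from 16.5 kcal/mol to 15.1 kcal/mol. On these barriers, the substituted carbon at oxygen path is favoured over the substituted carbon at carbon path, of the paths computed. What of the two products? The reaction energy in electronic energy between the separate, relaxed molecules of the two sides at ωB97M-V/def2-TZVP//B3LYP-D3(BJ)/def2-SVP in the gas phase on the substituted carbon at carbon path, -45.6 kcal/mol, is higher than that on the substituted carbon at oxygen path, -47.0 kcal/mol.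

Then the second matter: what separates the two saddle points? Start with their place along the path: the transition state is early in both paths. Are the new bonds of one path further on than those of the other? The mean share of their change in bond order that the two forming bonds have made at the transition state of the substituted carbon at carbon path, 34%, and that at the transition state of the substituted carbon at oxygen path, 32%, are about the same. Are the two new bonds of each pair made evenly? The synchronicity at the transition state of the substituted carbon at oxygen path, 0.90, is smaller than that at the transition state of the substituted carbon at carbon path, 1.00. For the pair C1-C5 and O8-C3, the calculation adds that O8-C3 and C1-C5 are about equally far along at the transition state of the substituted carbon at carbon path.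

One question remains: how far does the gap hang on the method? A second set of barriers comes from the calculation. One is a 12.2 kcal/mol barrier in electronic energy above the separated molecules at B3LYP-D3(BJ)/def2-SVP in the gas phase on the substituted carbon at carbon path. The other is an 11.2 kcal/mol barrier in electronic energy above the separated molecules at B3LYP-D3(BJ)/def2-SVP in the gas phase on the substituted carbon at oxygen path.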